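Start with what is drawn. In `C=[CH:2]/[C:7]([OH:4])=[CH:5]/N` the carbon C7 carries the hydroxyl oxygen O4 and a vinyl group attached through C2. Its neighbour C5, joined to it by a double bond, carries an amino group and one hydrogen. In the product `[H]/[O+:4]=[C-:7]/[CH:5](N)[CH:2]=C` the vinyl group sits on C5 beside the amino group, and C7 keeps only O4 and C5 as neighbours, drawn with a negative formal charge against a positive one on O4. Reading one drawing against the other, C5-C2 forms and C7-C2 breaks. C2, C5 and C7 make up a three-membered ring at the transition state, and the bond C7-O4 lies outside that ring.

What would one say from the drawings alone? The forecaster reasoned that the vinyl group stays attached throughout such a shift, so that the two bond changes should go together through one bridged saddle point. It expected no intermediate on the way. The forecaster thought that giving up the double bond and the conjugation of the chain should cost a great deal of energy, and it expected the hydroxyl group to give back only part of that. On that ground it expected a transition state close to the product side. The forecaster assumed that the barrier would be the cost of the reaction plus an increment for the return step.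

Now the walk along the path. Two conventions come ahead of the numbers: energies are given in electronic energy at B3LYP-D3(BJ)/def2-SVP in the gas phase, unless something else is named, and a barrier is counted from the minimum at the reactant end of the path. Also, the bond orders are of Wiberg's kind, in the IAO basis.

Look at the reactant end of the stretch, where the thing to watch is the distance from C2 to each of its two partners: at 2% of the stretch of the path in which the bonds change the electronic energy at B3LYP-D3(BJ)/def2-SVP in the gas phase is 30.5 kcal/mol above the minimum at the reactant end of the path, with C5-C2 at 2.24 Å (bond order 0.06), C7-C2 at 1.49 Å (1.05).

The next place to ask about is the top. For the height of the climb the calculation gives a barrier in electronic energy above the minimum at the reactant end of the path at B3LYP-D3(BJ)/def2-SVP in the gas phase that comes to 66.5 kcal/mol. A single-point energy on the same geometry yields a barrier in electronic energy above the minimum at the reactant end of the path at ωB97M-V/def2-TZVP//B3LYP-D3(BJ)/def2-SVP in the gas phase that comes to 63.1 kcal/mol. Against that height, the blind forecast of 55.0 kcal/mol for the barrier in electronic energy above the minimum at the reactant end of the path at B3LYP-D3(BJ)/def2-SVP in the gas phase was 11.5 kcal/mol too low.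

Where on the stretch does this top sit? The transition state lies at 64% of the stretch of the path in which the bonds change. The blind forecast that the transition state would be late holds: judged by how far the bond changes have come, the transition state is late.

How do the two bonds at C2 share the work? In the computed path C5-C2 is half changed at 54% of the stretch of the path in which the bonds change, and C7-C2 is half changed at 61% of that stretch. As for the sequence, the blind forecast that the two bonds would change together along the path has the numbers leaning against it: they put C5-C2 ahead, though not by enough on every measure for a firm call.

Is there a resting place anywhere between the two ends? The forecast that the path would run in one stage holds: the path runs in one stage.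

What remains is the product end, where the vinyl group has taken its new seat on C5 and the same two distances are the thing to read: at 100% of the stretch of the path in which the bonds change the electronic energy at B3LYP-D3(BJ)/def2-SVP in the gas phase is 57.1 kcal/mol above the minimum at the reactant end of the path, with C5-C2 at 1.53 Å (bond order 0.94), C7-C2 at 2.30 Å (0.08).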